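What can be read off the drawing before any number is known? In `CCO/[CH:9]=[CH:2]/[CH2:8][O:6][CH:3]=[CH2:5]` an ethoxy group sits on C9, one end of the C2-C9 double bond, and C2 is joined to the methylene carbon C8. C8 hangs on O6, which carries an unsubstituted vinyl group, C3 and C5. To reach `CCO[C@@H:9]([CH2:5][CH:3]=[O:6])[CH:2]=[CH2:8]`, C5-C9 forms and O6-C8 breaks. C3-O6 rises to a double bond, C8-C2 rises to a double bond, C5-C3 drops to a single bond and C2-C9 drops to a single bond. At the transition state the reacting atoms form a ring of six atoms, a chair.

How high should the saddle point lie? The forecaster reasoned that the new aldehyde carbonyl would make the step release energy. It thought the oxygen on C9 would feed a developing positive character at that carbon, and it expected a slightly reduced barrier relative to the unsubstituted parent. The forecaster argued that the ethoxy group would give up its conjugation with the alkene in the product, so that the energy release should shrink somewhat.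

Which convention has to be fixed before a value means anything? For everything below, energies are given in electronic energy at ωB97M-V/def2-TZVP//B3LYP-D3(BJ)/def2-SVP in the gas phase, unless something else is named, and a barrier is counted from the reactant at its lowest located minimum. The climb to the chair then comes out as a 33.5 kcal/mol barrier in electronic energy above the reactant at its lowest located minimum at ωB97M-V/def2-TZVP//B3LYP-D3(BJ)/def2-SVP in the gas phase. On the height of the saddle point: the blind forecast of 26.0 kcal/mol for the barrier in electronic energy above the reactant at its lowest located minimum at ωB97M-V/def2-TZVP//B3LYP-D3(BJ)/def2-SVP in the gas phase came out 7.5 kcal/mol too low. The blind forecast of -17.0 kcal/mol for the reaction energy in electronic energy between the separate, relaxed molecules of the two sides at ωB97M-V/def2-TZVP//B3LYP-D3(BJ)/def2-SVP in the gas phase came out 4.3 kcal/mol too low.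

What happens once the nuclei are allowed to vibrate? According to the frequencies, going from electronic energy to electronic energy with zero-point energy at B3LYP-D3(BJ)/def2-SVP in the gas phase lowers the barrier, counted from the reactant at its lowest located minimum, by 1.7 kcal/mol. The enthalpy of activation is the difference in heat content between saddle point and reactant, the electronic energy with zero-point and thermal terms added. Carried through to that quantity, going from electronic energy to enthalpy at B3LYP-D3(BJ)/def2-SVP in the gas phase lowers the barrier, counted from the reactant at its lowest located minimum, by 2.0 kcal/mol. And the free energy? With every mode taken as harmonic, going from electronic energy to free energy (harmonic, 1 atm) at B3LYP-D3(BJ)/def2-SVP in the gas phase moves the barrier, counted from the reactant at its lowest located minimum, by 0.7 kcal/mol, which counts as about the same. With the soft vibrations handled separately, going from electronic energy to free energy (low modes after Grimme, 1 atm) at B3LYP-D3(BJ)/def2-SVP in the gas phase lowers the barrier, counted from the reactant at its lowest located minimum, by 1.1 kcal/mol. What remains to ask is the standard state, and there the calculation gives a 32.8 kcal/mol barrier in free energy (harmonic, 1 M) above the reactant at its lowest located minimum at ωB97M-V/def2-TZVP//B3LYP-D3(BJ)/def2-SVP in the gas phase.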